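Start with what sits at the reacting atoms in `o1[cH:5][cH:6][cH:7][cH:4]1.O=C1C=C(F)C(=O)[CH:9]=[CH:8]1>>O=C1C=C(F)C(=O)[C@@H:9]2[C@@H:4]3O[C@@H:5]([CH:6]=[CH:7]3)[C@H:8]12`. On the furan side, C4 and C5 are the two ring carbons bonded to the oxygen, and each carries one hydrogen; C6 and C7 complete the ring, bonded to each other, with one hydrogen apiece. The other molecule is a benzoquinone with one fluorine: a six-membered ring with two carbonyl groups, and two ring carbons between them on either side. C8 and C9 are the two carbons of one ring double bond, each with one hydrogen and each bonded to a carbonyl carbon. The fluorine is on the other ring double bond, on the carbon bonded to the carbonyl carbon that C9 carries; the carbon at the far end of that double bond has a hydrogen and is bonded to the carbonyl carbon that C8 carries. The step drawn here, read from left to right, is a Diels-Alder reaction.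

Two new carbon-carbon bonds form, C5-C8 and C4-C9, and they join the furan to the quinone. C8-C9 drops to a single bond. Within the furan, C5-C6 and C7-C4 drop to single bonds, and C6-C7 rises to a double bond. At the saddle point the atoms C4, C5, C6, C7, C8 and C9 form a ring of six atoms, and this transition state is exo. The product has a new six-membered carbon ring with the oxygen as a bridge between C4 and C5. C4, C5, C8 and C9 each now bear one hydrogen and have single bonds only, and the fluorine stays on its double bond beside the two carbonyl groups.

On geometries from B3LYP-D3(BJ)/def2-SVP throughout: electronic energies in the gas phase, with barriers from the separated molecules. At M06-2X/def2-TZVP this step's barrier is 15.2 kcal/mol, at ωB97M-V/def2-TZVP 14.6 kcal/mol: a move by -0.6 kcal/mol. In its class, 3,831 steps computed alike, the same change comes to +0.7 kcal/mol in the median and to between -0.2 kcal/mol and +1.2 kcal/mol in eight of ten: this step lies under the lower end of that span. A next step of this class computed alike: its barrier at M06-2X/def2-TZVP plus the class's median, give or take 0.9 kcal/mol, is what to expect at ωB97M-V/def2-TZVP: it held in eight of ten or more of these steps. For this step the sum is 15.9 kcal/mol and the barrier at ωB97M-V/def2-TZVP 14.6 kcal/mol: 1.3 kcal/mol apart, outside the allowance.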